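Exam question: how does the reactant `CC1=C(O[Si](C)(C)C)CS(=O)(=O)C1` lose its sulfur dioxide, how high is the barrier, and what do the breaking bonds look like at the transition state?

The forecaster thought that the two ends of the ring would behave differently, with the oxygen substituent setting the difference. The structures give the frame for that thought. The labelled reaction is `C[Si](C)(C)O[C:9]1=[C:8](C)[CH2:2][S:4](=O)(=O)[CH2:1]1>>C[Si](C)(C)O[C:9]([C:8](C)=[CH2:2])=[CH2:1].O=[S:4]=O`. The step drawn here, read from left to right, is a cheletropic loss of sulfur dioxide from a 3-sulfolene to a diene.

The five-membered ring of the reactant holds S4 between C1 and C2, and the ring double bond joins C9 and C8. C9 is bonded to C1 and bears the trimethylsilyloxy group. C8 is bonded to C2 and bears the methyl group. Both substituents thus stand on the alkene carbons, and neither stands on a carbon bonded to sulfur. C1 and C2 are methylene groups in the reactant, and they are the methylene ends of the diene. C1-S4 and C2-S4 break, and S4 leaves with its two oxygens as sulfur dioxide. C1-C9 and C8-C2 rise to double bonds, and C9-C8 drops to a single bond.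

From these structures the forecaster argued that the trimethylsilyloxy group would act as a strong donor on C9. It reasoned that oxygen donation would stabilise the new double bond growing between C1 and C9, and that C1-S4 would therefore stretch further than C2-S4. The methyl group on C8 was thought to be a mild donor with a small effect on C2-S4. The forecaster expected a transition state with C1-S4 as the longer of the two carbon-sulfur bonds. The forecaster reasoned that the two donors would lower the barrier against the unsubstituted ring, since the forming diene would gain from them and, it mistakenly assumed, the reactant would be left almost untouched; in fact both donors already stabilise the reactant's ring double bond. The forecaster concluded that the saddle point would be central, intermediate between the two ends of the path, with both carbon-sulfur bonds stretched past a normal single bond yet short of separation.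

The answer now goes to the calculation, in the same sequence: the energy, then the lengths, then the state of the bonds at the saddle point. For all that follows on energy, energies are given in electronic energy at M06-2X/def2-TZVP//B3LYP-D3(BJ)/def2-SVP in the gas phase, unless something else is named, and a barrier is counted from the minimum at the reactant end of the path.

How high is the climb? The barrier in electronic energy above the minimum at the reactant end of the path in the gas phase, always with the saddle point and the minima on both sides as optimised at B3LYP-D3(BJ)/def2-SVP, comes to 19.0 kcal/mol at B3LYP-D3(BJ)/def2-SVP, 21.6 kcal/mol at B3LYP-D3(BJ)/6-31G(d), 33.0 kcal/mol at ωB97M-V/def2-TZVP, 27.7 kcal/mol at ωB97X-D/def2-SVP and 31.6 kcal/mol at M06-2X/def2-TZVP. The blind forecast of 32.0 kcal/mol for the barrier in electronic energy above the minimum at the reactant end of the path at M06-2X/def2-TZVP//B3LYP-D3(BJ)/def2-SVP in the gas phase came out 0.4 kcal/mol too high, which counts as a hit. The step as a whole comes with a reaction energy in electronic energy between the minima at the two ends of the path at M06-2X/def2-TZVP//B3LYP-D3(BJ)/def2-SVP in the gas phase that comes to 12.9 kcal/mol. The medium is the next question. Going from the gas phase to the SMD (solvation model based on density) continuum model of acetonitrile at B3LYP-D3(BJ)/def2-SVP, in electronic energy, moves the barrier, counted from the reactant at its lowest located minimum, by 0.5 kcal/mol, which counts as about the same. Going from the gas phase to the SMD (solvation model based on density) continuum model of toluene at B3LYP-D3(BJ)/def2-SVP, in electronic energy, moves the barrier, counted from the reactant at its lowest located minimum, by 0.4 kcal/mol, which counts as about the same.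

Now the geometry of the ring. The optimised ring starts with a C1-S4 distance of 1.83 Å at the reactant end of the path and a C2-S4 distance of 1.83 Å. The saddle point shows a C1-S4 distance of 2.05 Å at the transition state. The forecast of 2.42 Å for C1-S4 came out 0.37 Å too long. The other carbon-sulfur bond stands at a C2-S4 distance of 2.37 Å. The forecast of 2.32 Å for C2-S4 came out 0.05 Å too short, which counts as a hit. Set beside each other, C1-S4 at the transition state, 2.05 Å, is shorter than C2-S4, 2.37 Å. The forecast that C1-S4 would be the longer bond does not hold.

The last question is how far the bonding has moved at the saddle point. For this part, bond orders are Wiberg bond orders in the IAO basis and charges are IAO charges, at B3LYP-D3(BJ)/def2-SVP. The sulfur atom S4 goes from a charge of 1.92 e on S4 at the reactant end of the path to a charge of 1.55 e on S4 at the transition state. C2 goes from a charge of -0.44 e on C2 at the reactant end of the path to a charge of -0.30 e on C2 at the transition state, and C1 goes from a charge of -0.46 e on C1 at the reactant end of the path to a charge of -0.42 e on C1 at the transition state. The breaking bonds carry a bond order of 0.53 for C1-S4 and a bond order of 0.33 for C2-S4. Among the carbon-carbon bonds of the forming diene the calculation has a bond order of 1.18 for C1-C9, a bond order of 1.38 for C8-C2 and a bond order of 1.40 for C9-C8. C1-S4 has covered 34% of the way to its product bond order, and C2-S4 has covered 57% of the way to its product bond order. C2-S4 is further along than C1-S4 at the transition state. The two breaking bonds have made 46% of their change in bond order on average at the transition state. The blind forecast that the transition state would be central holds: the saddle point is central.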